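`[CH2:7]=[CH:1]COc1c(cc2c([C@@H]3[C@@H](CCCC3)O2)[c:4]1)C(C)(C)C`

A: The bonds at stake are C1-C4 and C7-C1, in `[CH2:7]=[CH:1]COc1c(cc2c([C@@H]3[C@@H](CCCC3)O2)[c:4]1)C(C)(C)C>>C1CC[C@@H]2[C@H](C1)c1[c:4]3c(OC[C@H:1]3[CH2:7])c(C(C)(C)C)cc1O2`.

B: Which of them forms, and does anything break?

A: C1-C4 forms, between the aryl carbon C4 and the inner alkene carbon C1. No bond breaks as drawn. C7-C1 becomes a single bond. In the product, C7 carries the radical.

B: What sits on and next to those atoms?

A: C4 bears the radical and no hydrogen. One ring neighbour of C4 carries the allyl oxygen, and the other carries a carbon of the saturated ring. The tert-butyl group stands on the next ring carbon beyond the oxygen-bearing one. C1 holds one hydrogen and the methylene group that links it to the oxygen. C7 is the terminal methylene.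

A: As drawn, the step is a five-membered ring closure by an aryl radical onto an allyl group.

B: Then how close do C1 and C4 come at the transition state, how much has the alkene bond stretched there, and what is the barrier?

A: The optimised structures show C1-C4 at 2.35 Å in the transition structure and a C1-C4 distance of 1.52 Å in the path's last minimum.

B: And the other bond, across all three structures?

A: It has a C7-C1 distance of 1.32 Å at the path's reactant end, a C7-C1 distance of 1.34 Å at the saddle and a C7-C1 distance of 1.48 Å at the end of the path.

B: Now the energies. How high is the climb?

A: For the energies, barriers count from the path's first minimum, as gas-phase electronic energy. Both energies and geometries were obtained with OrbMol v2 (a neural network potential). The calculation gives the step a barrier of 1.6 kcal/mol. The path was followed from one starting conformer.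

B: And where does the step finish?

A: The step carries a -34.7 kcal/mol reaction energy between the path's two minima in the calculation. The potential approximates ωB97M-V with def2-TZVPD.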